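`C#[C:1][CH:7](N)[CH2:8][C:2](=O)O`

A: Four atoms make the ring at the saddle point of this step: C1, C7, C8 and C2. The reaction as drawn is `C#[C:1][CH:7](N)[CH2:8][C:2](=O)O>>N[CH:7]=[CH2:8].C#[C:1][C:2](=O)O`.

B: Read it off the structures. What is joined to what in the reactant?

A: C7 carries the amino group and is joined to C1, the inner carbon of the triple bond, and to C8, a methylene carbon. C8 is joined to C2, the carbon of the carboxyl group.

B: And which bonds change on the way to the two products?

A: C2-C1 forms. C7-C1 breaks, and C8-C2 breaks. C7-C8 rises to a double bond. The amino group stays on C7, the triple bond ends up attached to the carboxyl carbon, and one molecule becomes two.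

B: Where do the structures come from?

A: The saddle point and the minima on both sides were optimised at B3LYP-D3(BJ)/def2-SVP in the gas phase. Every other level here is a single point on those geometries.

B: Then two things are open. How far does the barrier of this step differ from level to level? And how high is it at each one?

A: A word on the counting: barriers are counted from the minimum at the reactant end of the path; unless something else is named they are given in electronic energy, in the gas phase, at B3LYP-D3(BJ)/def2-SVP.

B: Start with the level that shares the basis set.

A: In electronic energy in the gas phase, the change from B3LYP-D3(BJ)/def2-SVP to B3LYP/def2-SVP//B3LYP-D3(BJ)/def2-SVP moves the barrier, counted from the minimum at the reactant end of the path, by 0.8 kcal/mol, which counts as about the same.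

B: And the two levels with the other basis set?

A: For the first of them, in electronic energy in the gas phase, the change from B3LYP-D3(BJ)/def2-SVP to M06-2X/def2-TZVP//B3LYP-D3(BJ)/def2-SVP raises the barrier, counted from the minimum at the reactant end of the path, by 3.0 kcal/mol. For the second, in electronic energy in the gas phase, the change from B3LYP-D3(BJ)/def2-SVP to ωB97M-V/def2-TZVP//B3LYP-D3(BJ)/def2-SVP raises the barrier, counted from the minimum at the reactant end of the path, by 2.0 kcal/mol.

B: Now the heights themselves, in that order, beginning from the level of the geometries.

A: The starting point is a barrier of 71.0 kcal/mol in electronic energy above the minimum at the reactant end of the path at B3LYP-D3(BJ)/def2-SVP in the gas phase. Next comes a barrier of 71.8 kcal/mol in electronic energy above the minimum at the reactant end of the path at B3LYP/def2-SVP//B3LYP-D3(BJ)/def2-SVP in the gas phase. The calculation then has a barrier of 74.1 kcal/mol in electronic energy above the minimum at the reactant end of the path at M06-2X/def2-TZVP//B3LYP-D3(BJ)/def2-SVP in the gas phase. The remaining entry is a barrier of 73.1 kcal/mol in electronic energy above the minimum at the reactant end of the path at ωB97M-V/def2-TZVP//B3LYP-D3(BJ)/def2-SVP in the gas phase.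

B: What separates the two ends of the path, from the reactant to the pair of products?

A: The geometries' own level gives a 21.3 kcal/mol reaction energy in electronic energy between the minima at the two ends of the path at B3LYP-D3(BJ)/def2-SVP in the gas phase. Next comes a 20.0 kcal/mol reaction energy in electronic energy between the minima at the two ends of the path at B3LYP/def2-SVP//B3LYP-D3(BJ)/def2-SVP in the gas phase. Then there is a 24.2 kcal/mol reaction energy in electronic energy between the minima at the two ends of the path at M06-2X/def2-TZVP//B3LYP-D3(BJ)/def2-SVP in the gas phase. The series closes with a 24.4 kcal/mol reaction energy in electronic energy between the minima at the two ends of the path at ωB97M-V/def2-TZVP//B3LYP-D3(BJ)/def2-SVP in the gas phase.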